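The forecaster had the drawn structures and the bonds that change. It had no number from any calculation: no energy, no length, no bond order. I start from that same place. Here is the drawing: `[CH3:9][OH:8].C/[N:6]=[CH:1]/c1cccnc1>>[CH2:9]=[O:8].C[NH:6][CH2:1]c1cccnc1`. As drawn, from left to right, this step is an uncatalysed transfer of two hydrogens from an alcohol to an imine. Partner A is `[CH3:9][OH:8]`, which bears H9, H8, O8 and C9, and partner B is `C/[N:6]=[CH:1]/c1cccnc1`, which bears C1 and N6.

I read the structures. On partner A, C9 bears H9 and O8 bears H8. On partner B, C1 and N6 share a double bond. C1 carries a pyridine ring, and N6 carries a methyl group. H9 must travel from C9 to C1. H8 must travel from O8 to N6. Two bonds form, H9-C1 and H8-N6. Two break, H9-C9 and O8-H8. C9-O8 rises to a double bond, and C1-N6 drops to a single bond.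

Now the forecaster's reasoning. The forecaster reasoned that no catalyst, metal or acid would assist either transfer. It thought that partner A would be a poor hydride donor. The forecaster argued that the incipient formaldehyde would have no substituent to stabilise positive character at C9. It judged the imine of partner B to be only modestly activated. The forecaster expected the reaction to give no thermodynamic push. The forecaster inferred a figure for the free-energy barrier from these points.

Then the geometry. The forecaster reasoned that the hydride transfer would be the hard part. It pictured H9 roughly midway between C9 and C1. It expected a clearly stretched H9-C9 bond. The forecaster thought the proton transfer would be easier. It reasoned that this transfer would couple to the growing basicity of N6. It expected the forming H8-N6 bond to be fairly short already. The forecaster concluded that both transfers would be about half complete. That should place the transition state centrally between reactant and product.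

Now I turn to the calculation, and I begin at C9. The path opens with an H9-C9 distance of 1.11 Å at the reactant end of the path and reaches an H9-C9 distance of 1.29 Å at the transition state. The forecast of 1.38 Å for H9-C9 was 0.09 Å too long, which counts as a hit.

I stay with H9 and look at its new partner. C1 shows an H9-C1 distance of 1.53 Å and an H9-C1 distance of 1.12 Å at the product end of the path.

Now N6. The optimised saddle point has an H8-N6 distance of 1.10 Å at the transition state. The forecast of 1.30 Å for H8-N6 was 0.20 Å too long. For scale, the path ends with an H8-N6 distance of 1.02 Å at the product end of the path.

On the oxygen side, the path opens with an O8-H8 distance of 0.98 Å at the reactant end of the path and arrives at an O8-H8 distance of 1.47 Å at the transition state.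

Lengths are one view of the saddle point. I also want bond orders. Bond orders are Wiberg bond orders in the IAO basis and charges are IAO charges, at B3LYP-D3(BJ)/def2-SVP. Among the forming bonds, the bond order of H8-N6 at the transition state, 0.68, is larger than that of H9-C1, 0.33. Among the breaking bonds, the bond order of H9-C9 at the transition state, 0.57, is larger than that of O8-H8, 0.21. The two heavy-atom bonds carry a C9-O8 bond order of 1.36 at the transition state and a C1-N6 bond order of 1.35.

How far has each bond come? H9-C1 stands at 36% of its change in bond order, and H8-N6 stands at 72% of its change in bond order. On the breaking side, H9-C9 stands at 40% of its change in bond order, and O8-H8 stands at 73% of its change in bond order. Against the forecaster's guess that both transfers would be about half complete, the proton transfer has come further and the hydride transfer less far. On average the four forming and breaking bonds stand at 55% of their change in bond order. The blind forecast that the transition state would be central holds: this is a central transition state. As for the sequence, along the path H9-C1 lags behind H8-N6, and along the path H9-C9 lags behind O8-H8.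

I am ready for energies now. Barriers are counted from the complex of the two partners; unless something else is named they are given in free energy (low modes after Grimme, 1 atm), in the gas phase, at M06-2X/def2-TZVP//B3LYP-D3(BJ)/def2-SVP.

I begin with the orbitals. The gap from the HOMO of partner B to the LUMO of partner A at B3LYP-D3(BJ)/def2-SVP, 8.4 eV, is larger than the gap from the HOMO of partner A to the LUMO of partner B at B3LYP-D3(BJ)/def2-SVP, 5.6 eV.

Next, what does the shape change cost, and what does the contact pay back? The 77.8 kcal/mol of electronic energy to distort partner A, the 11.5 kcal/mol of electronic energy to distort partner B and the electronic interaction energy of -68.1 kcal/mol between them add up to the barrier of 21.2 kcal/mol in electronic energy above the separated molecules at B3LYP-D3(BJ)/def2-SVP in the gas phase.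

I still want the two ends of the path. They are separated by a reaction energy of 8.8 kcal/mol in free energy (low modes after Grimme, 1 atm) between the minima at the two ends of the path at M06-2X/def2-TZVP//B3LYP-D3(BJ)/def2-SVP in the gas phase.

One number is left, the climb from the complex. The calculation gives a barrier of 38.2 kcal/mol in free energy (low modes after Grimme, 1 atm) above the complex of the two partners at M06-2X/def2-TZVP//B3LYP-D3(BJ)/def2-SVP in the gas phase. The blind forecast of 38.0 kcal/mol for the barrier in free energy (low modes after Grimme, 1 atm) above the complex of the two partners at M06-2X/def2-TZVP//B3LYP-D3(BJ)/def2-SVP in the gas phase was 0.2 kcal/mol too low, which counts as a hit.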